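`[N-:3]=[N+:6]=[O:1].N#CCOC(=O)[CH:2]=[CH2:7]`

Two bonds have to be made here: O1-C2 forms, and N3-C7 forms. No bond is broken outright. The two molecules that bring these atoms are `[N-:3]=[N+:6]=[O:1]`, a chain of three atoms with O1 at one end, N3 at the other and N6 between them, and the acrylate ester `N#CCOC(=O)[CH:2]=[CH2:7]`, whose alkene runs from C2, the carbon that carries the ester group, to the methylene end C7. The cyano group sits out on the alcohol side of the ester and takes no part in the bond changes.

Read from the drawings, O1 goes to the substituted carbon and N3 to the methylene carbon. C2-C7 drops to a single bond, and O1-N6 drops to a single bond as well. The product is `N#CCOC(=O)[C@@H:2]1[O:1][N:6]=[N:3][CH2:7]1`, with C2 now a stereocentre next to the ring oxygen. At the saddle point the reacting atoms form a ring of five atoms, and the shape of the acrylate is s-cis. The saddle point and the minima on both sides of it were optimised at B3LYP-D3(BJ)/def2-SVP in the gas phase; every other level named below is a single point on those structures.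

What a synthetic chemist wants to know next is plain. How high is the climb to this saddle point? And how does the answer depend on the level that is asked?

A word on conventions: energies are given in electronic energy at B3LYP-D3(BJ)/def2-SVP in the gas phase, unless something else is named, and a barrier is counted from the separated molecules.

Taking the levels one after another, keeping the structures of the saddle point and of the minima on both sides as B3LYP-D3(BJ)/def2-SVP gave them, the barrier in electronic energy above the separated molecules in the gas phase is 23.5 kcal/mol at B3LYP-D3(BJ)/def2-SVP, 25.6 kcal/mol at B3LYP/6-31G(d), 21.3 kcal/mol at B3LYP-D3(BJ)/6-31G(d), 31.4 kcal/mol at M06-2X/def2-TZVP and 28.5 kcal/mol at ωB97X-D/6-311+G(d,p).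

Does the ring closure pay back any energy? For the geometry's own level the calculation finds a reaction energy in electronic energy between the separate, relaxed molecules of the two sides at B3LYP-D3(BJ)/def2-SVP in the gas phase that comes to -2.8 kcal/mol. The single points come next, beginning with a reaction energy in electronic energy between the separate, relaxed molecules of the two sides at B3LYP/6-31G(d)//B3LYP-D3(BJ)/def2-SVP in the gas phase that comes to -3.8 kcal/mol. With the dispersion-corrected variant of that level comes a reaction energy in electronic energy between the separate, relaxed molecules of the two sides at B3LYP-D3(BJ)/6-31G(d)//B3LYP-D3(BJ)/def2-SVP in the gas phase that comes to -7.6 kcal/mol. The fourth level yields a reaction energy in electronic energy between the separate, relaxed molecules of the two sides at M06-2X/def2-TZVP//B3LYP-D3(BJ)/def2-SVP in the gas phase that comes to -5.6 kcal/mol, and the fifth a reaction energy in electronic energy between the separate, relaxed molecules of the two sides at ωB97X-D/6-311+G(d,p)//B3LYP-D3(BJ)/def2-SVP in the gas phase that comes to -5.6 kcal/mol.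

Now the barriers again, each set against the geometry's own level, in the same order. In electronic energy in the gas phase, the change from B3LYP-D3(BJ)/def2-SVP to B3LYP/6-31G(d)//B3LYP-D3(BJ)/def2-SVP raises the barrier, counted from the separated molecules, by 2.1 kcal/mol. In electronic energy in the gas phase, the change from B3LYP-D3(BJ)/def2-SVP to B3LYP-D3(BJ)/6-31G(d)//B3LYP-D3(BJ)/def2-SVP lowers the barrier, counted from the separated molecules, by 2.2 kcal/mol. In electronic energy in the gas phase, the change from B3LYP-D3(BJ)/def2-SVP to M06-2X/def2-TZVP//B3LYP-D3(BJ)/def2-SVP raises the barrier, counted from the separated molecules, by 7.9 kcal/mol. In electronic energy in the gas phase, the change from B3LYP-D3(BJ)/def2-SVP to ωB97X-D/6-311+G(d,p)//B3LYP-D3(BJ)/def2-SVP raises the barrier, counted from the separated molecules, by 5.0 kcal/mol.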